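`C[C@:6]12C[C@H:9]1[C:8](=O)[O:1]2`

The drawing places a methyl group on C6 and one hydrogen on C9, the two carbons shared by both rings of the reactant, in `C[C@:6]12C[C@H:9]1[C:8](=O)[O:1]2>>C[C:6]1=[CH:9]C1.O=[C:8]=[O:1]`. In this step a carbon-carbon bond breaks, a carbon-oxygen bond breaks, a carbon-carbon single bond becomes a double bond and a carbon-oxygen single bond becomes a double bond; the steps of its class, steps that start from one molecule, taken from two public data sets and computed anew, all share this pattern of bonds between the same elements. The class takes in which changing bonds share an atom and leaves out all else in a structure; in size the members go up to 9 non-hydrogen atoms. The reactant is a bicyclic lactone: a cyclopropane ring made of C6, C9 and a methylene carbon is fused along C6-C9 to a four-membered lactone ring made of C6, C9, C8 and O1. C8 is the carbonyl carbon of the lactone, bonded to C9 and to the ring oxygen O1, and O1 is bonded to C6. The bonds C9-C8 and C6-O1 break, and the one molecule comes apart into two. At the saddle point the reacting atoms C6, C9, C8 and O1 form a ring of four atoms. C6-C9 rises to a double bond within the three-membered ring of methylcyclopropene, where C6 bears the methyl group and C9 its hydrogen. C8-O1 rises to a double bond, and C8 leaves as carbon dioxide, with two double bonds to oxygen. Counted from the minimum at the reactant end of the path: electronic energies, gas phase, geometries from B3LYP-D3(BJ)/def2-SVP throughout. From M06-2X/def2-TZVP to ωB97M-V/def2-TZVP this step's barrier goes from 50.2 kcal/mol to 49.8 kcal/mol: by -0.4 kcal/mol. For that change the class's median is -0.9 kcal/mol over 99 steps computed alike; eight of ten lie between -1.5 kcal/mol and +0.7 kcal/mol; this step lies inside that span. A median move of -0.9 kcal/mol is less than the scatter around it: the allowance counts for more than the median; take the barrier at M06-2X/def2-TZVP of a next step computed alike and add the median of its class; the barrier at ωB97M-V/def2-TZVP should lie within 1.6 kcal/mol of that: in the class itself that held for eight of ten or more of the steps. With nothing added this step's barriers at M06-2X/def2-TZVP and at ωB97M-V/def2-TZVP lie 0.4 kcal/mol apart; adding the median gives 49.3 kcal/mol and leaves 0.5 kcal/mol: within the allowance; here the barrier at M06-2X/def2-TZVP taken as it is lies nearer than the sum. This step is one of the 99 steps counted.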